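`C(CC/C=C\[C:6]#[CH:2])CC#CC#CC#CCCC/C=C\C#CCO.COc1ccc([N:5]=[N+:1]=[N-:4])cc1`

The bonds to be made are C2-N5 and C6-N4, and none has to be broken outright, in the reaction `C(CC/C=C\[C:6]#[CH:2])CC#CC#CC#CCCC/C=C\C#CCO.COc1ccc([N:5]=[N+:1]=[N-:4])cc1>>C(#CCCC/C=C\C#CCO)C#CC#CCCCC/C=C\[c:6]1[n:4][n:1][n:5]([cH:2]1)-c1ccc(cc1)OC`. Read left to right, the step is a cycloaddition of an azide to a terminal alkyne that gives the 1,4-triazole.

The two alkyne carbons differ in what they carry: C2 bears a hydrogen, whereas C6 bears the long unsaturated chain through an alkene carbon. In the azide, N5 bears the para-methoxyphenyl ring, N1 is the central nitrogen with a formal positive charge, and N4 is the terminal nitrogen with a formal negative charge. C2 joins N5 and C6 joins N4, so a ring closes through N1. The product holds a five-membered ring with the aryl group on one nitrogen and the chain on one carbon. The other alkyne units, the second alkene and the hydroxyl group of the substrate stand in the product as drawn in the reactant. The bonds C2-C6, N5-N1 and N1-N4 also belong to the new ring, and each is a multiple bond as drawn in the reactants. Both geometries and energies stem from OrbMol v2, which is a neural network potential. The potential approximates ωB97M-V with def2-TZVPD. Geometries and energies both include a correction from a small network taught on similar steps at the potential's target DFT level.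

How far apart are the two pairs of atoms at the transition state, and are the two distances equal? C6-N4 in the transition state, 2.17 Å, is longer than C2-N5, 2.10 Å. In the product, the computed structure shows C2-N5 measuring 1.36 Å in the path's last minimum and a C6-N4 distance of 1.36 Å at the product end of the path.

How much bonding is present at the saddle point, in the new bonds and in the multiple bonds of the reactants? For the answer, GFN2-xTB provided both the charges and the Wiberg bond orders. The new bonds carry a bond order of 0.26 for C2-N5 at the saddle point and a bond order of 0.26 for C6-N4. The alkyne unit shows a bond order of 2.51 for C2-C6. The azide unit shows a bond order of 1.45 for N5-N1 and a bond order of 2.05 for N1-N4.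

Which partner gives up charge in this structure? The substrate has given up electron density at the saddle point, and the anisyl azide has taken up electron density at the transition state.

How high is the step, and where does it finish? The measure is gas-phase electronic energy, from the complex of the two partners. The calculation places the step at a barrier of 23.1 kcal/mol. On the product side stands a reaction energy of -67.1 kcal/mol between the path's two minima. The start is one located arrangement of the partners, in one conformer, which need not be the lowest.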